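Start with what the forecaster could see, and what it could not. It had the drawn structures, the list of bonds that change, and the method that was going to be used. It had no number from the calculation. You are in the same position for the next few minutes, so look at the molecule with me.

The reactant is `NC(=O)/[CH:4]=[CH:9]/COC/[CH:2]=[CH:7]/[CH:8]=[CH2:1]`. At one end stands a chain of four carbon atoms, C1, C8, C7 and C2, drawn with two double bonds. At the other end stands the double bond C4-C9, and C4 carries the amide group. What joins the two ends? A methylene group, an ether oxygen and a second methylene group, running from C2 to C9. The product is `NC(=O)[C@H:4]1[CH2:1][CH:8]=[CH:7][C@H:2]2COC[C@@H:9]21`. C1-C4 forms and C2-C9 forms. C1-C8, C7-C2 and C4-C9 each drop to a single bond, while C8-C7 rises to a double bond. The product has a six-membered carbon ring fused to a five-membered ring that contains the oxygen.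

How did the forecaster reason from there? It reasoned that the amide group would pull electrons from the double bond that it sits on. The bond to the carbon remote from the amide, C9, should therefore be the further advanced of the two. The forecaster thought that the tether would add to this, because it would keep C2 and C9 near each other from the start. It therefore expected C2-C9 to be clearly the shorter contact and C1-C4 to be stretched out.

For the barrier, the forecaster assumed a moderate electronic cost for this pair of reacting units. It expected that freezing the flexible tether and the rotation of the four-carbon chain would add to that cost in free energy. As for the position of the saddle point, the forecaster judged that it would be central, since the new bonds should be only partly made.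

Now to the calculation, beginning with geometry. The saddle point has the trans shape, with the four-carbon chain s-cis. Where does the untethered contact stand? The optimised structure has a C1-C4 distance of 2.38 Å at the transition state. On that contact, the forecast of 2.55 Å for C1-C4 was 0.17 Å too long. The tethered contact comes next, and the same structure shows a C2-C9 distance of 2.09 Å. The forecast of 2.15 Å for C2-C9 was 0.06 Å too long, which counts as a hit. For scale, you can set these beside the finished bonds, with a C1-C4 distance of 1.55 Å at the product end of the path and a C2-C9 distance of 1.53 Å.

How high is the climb? A word on conventions before any energy: the level is PBE0-D3(BJ)/def2-SVP//B3LYP-D3(BJ)/def2-SVP in the gas phase and the energies are given in free energy (low modes after Grimme, 1 M), unless something else is named; a barrier is counted from the minimum at the reactant end of the path. The calculation finds a barrier of 14.9 kcal/mol in free energy (low modes after Grimme, 1 M) above the minimum at the reactant end of the path at PBE0-D3(BJ)/def2-SVP//B3LYP-D3(BJ)/def2-SVP in the gas phase. For this height, the blind forecast of 26.0 kcal/mol for the barrier in free energy (low modes after Grimme, 1 M) above the minimum at the reactant end of the path at PBE0-D3(BJ)/def2-SVP//B3LYP-D3(BJ)/def2-SVP in the gas phase was 11.1 kcal/mol too high. Beyond the saddle point lies the bicyclic product, reached with a reaction energy in free energy (low modes after Grimme, 1 M) between the minima at the two ends of the path at PBE0-D3(BJ)/def2-SVP//B3LYP-D3(BJ)/def2-SVP in the gas phase that comes to -39.7 kcal/mol.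

One question remains: how far along is the bonding when the molecule crosses the top? You need a definition here: by bond order is meant the Wiberg bond order in the IAO basis, by charge the IAO charge, at B3LYP-D3(BJ)/def2-SVP. In the bond orders, C1-C4 has covered 31% of the way to its product bond order at the transition state, and C2-C9 has covered 41% of the way to its product bond order. Over the pair, the two forming bonds have made 36% of their change in bond order on average. The analysis also assigns a synchronicity of 0.86 at the transition state, and along the path the bonds change in one stage. Regarding the place of the saddle point on the path, the blind forecast that the transition state would be central does not hold: the saddle point is early. For steps of this kind the more reliable ωB97M-V/def2-TZVP puts the reaction energy about 6 kcal/mol higher than PBE0-D3(BJ)/def2-SVP does, which would make it about -34 kcal/mol in free energy for this step. For steps of this kind ωB97M-V/def2-TZVP puts the barrier about 7 kcal/mol higher than PBE0-D3(BJ)/def2-SVP does.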